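The reactant `N[c:2]1[cH:6]o[nH:5][c:7]1=[O:3]` is a ring of five atoms as drawn. C2 carries the amino group and sits between C6, which bears one hydrogen and is bonded to the ring oxygen, and C7, the carbonyl carbon with O3 on it. N5 carries a hydrogen and links the ring oxygen to C7.

What has to happen to reach `N[C:2](=[C:7]=[O:3])[C@@H:6]1[NH:5]O1`? In the product N5, C6 and the former ring oxygen make up a ring of three atoms as drawn, and C7 stands at the end of a chain with C2 on one side and O3 on the other. N5-C7 breaks and N5-C6 forms. C2-C6 drops to a single bond, and C7-C2 rises to a double bond. The labelled equation is `N[c:2]1[cH:6]o[nH:5][c:7]1=[O:3]>>N[C:2]([C@H:6]1O[NH:5]1)=[C:7]=[O:3]`.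

Which atoms take part at the saddle point? The reacting atoms form a ring of four atoms there: N5, C6, C2 and C7. N5 passes from C7 to C6 across C2.

How is the height of this saddle point to be counted? Here energies are given in electronic energy at B3LYP-D3(BJ)/def2-SVP in the gas phase, unless something else is named, and a barrier is counted from the minimum at the reactant end of the path. The saddle point and the minima on both sides were optimised at that level, and every other level is a single point on those structures.

What does the dispersion term do to the barrier? The calculation finds that at B3LYP-D3(BJ)/def2-SVP, in electronic energy, the D3(BJ) dispersion term moves the barrier, counted from the minimum at the reactant end of the path, by 0.3 kcal/mol, which counts as about the same.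

What does the step to the next level do? Here, set against B3LYP-D3(BJ)/def2-SVP, M06-2X/def2-TZVP//B3LYP-D3(BJ)/def2-SVP moves the barrier, counted from the minimum at the reactant end of the path, by 0.1 kcal/mol, which counts as about the same, both in electronic energy in the gas phase.

And the last level of the set? In this case, set against B3LYP-D3(BJ)/def2-SVP, ωB97M-V/def2-TZVP//B3LYP-D3(BJ)/def2-SVP lowers the barrier, counted from the minimum at the reactant end of the path, by 1.8 kcal/mol, both in electronic energy in the gas phase.

How high, then, is the barrier at each level? In the computed numbers, the barrier in electronic energy above the minimum at the reactant end of the path in the gas phase, always with the saddle point and the minima on both sides as optimised at B3LYP-D3(BJ)/def2-SVP, comes to 90.2 kcal/mol at B3LYP-D3(BJ)/def2-SVP, 89.8 kcal/mol at B3LYP/def2-SVP, 90.3 kcal/mol at M06-2X/def2-TZVP and 88.3 kcal/mol at ωB97M-V/def2-TZVP.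

Where does the product end of the path lie at the geometry's own level? The calculation gives a reaction energy of 54.6 kcal/mol in electronic energy between the minima at the two ends of the path at B3LYP-D3(BJ)/def2-SVP in the gas phase.

With the dispersion term left out, the same two minima show a reaction energy of 54.0 kcal/mol in electronic energy between the minima at the two ends of the path at B3LYP/def2-SVP//B3LYP-D3(BJ)/def2-SVP in the gas phase.

The single points then yield a reaction energy of 47.3 kcal/mol in electronic energy between the minima at the two ends of the path at M06-2X/def2-TZVP//B3LYP-D3(BJ)/def2-SVP in the gas phase.

For the remaining level the computed value is a reaction energy of 48.4 kcal/mol in electronic energy between the minima at the two ends of the path at ωB97M-V/def2-TZVP//B3LYP-D3(BJ)/def2-SVP in the gas phase.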